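Let's start with the drawing, and with what sits on the atoms that react: `CC(=O)[CH:6]=[N+:8]=[N-:1].C/[CH:3]=[N:9]/c1ccccc1>>CC(=O)[C@H:6]1[N:8]=[N:1][N:9](c2ccccc2)[C@@H:3]1C`. What do you see on C6? An acetyl group and one hydrogen, and a double bond to N8, which carries N1. On the other partner, C3 bears a methyl group and one hydrogen, and its double bond goes to N9, which bears a phenyl group. The formal charges in the reactant stand on N8, positive, and N1, negative; the product has none.

Which bonds must form? C6-C3 forms and N1-N9 forms, and a ring of five atoms closes in the product: C6, N8, N1, N9 and C3. C6-N8 drops to a single bond, and C3-N9 drops to a single bond.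

The step drawn here, read from left to right, is a 1,3-dipolar cycloaddition of a diazo compound to an imine.

The saddle point and the minima on both sides were optimised at B3LYP-D3(BJ)/def2-SVP in the gas phase. At the saddle point the reacting atoms form a ring of five atoms, and the carbonyl group on C6 is s-trans.

Two questions are open. How high does this saddle point lie above the separated molecules? And how far does that figure differ at other levels, each a single point on these geometries?

One convention now: unless something else is named, an energy here is an electronic energy at B3LYP-D3(BJ)/def2-SVP in the gas phase and a barrier is counted from the separated molecules. For the step as drawn, the calculation gives a 17.4 kcal/mol barrier at B3LYP-D3(BJ)/def2-SVP in the gas phase, in electronic energy, above the separated molecules. From the reactants to the product it arrives at a reaction energy of -21.2 kcal/mol at B3LYP-D3(BJ)/def2-SVP in the gas phase, in electronic energy, between the separate, relaxed molecules of the two sides.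

What happens to these numbers with a change of basis set alone? On those same geometries you get a 15.9 kcal/mol barrier at B3LYP-D3(BJ)/6-31G(d)//B3LYP-D3(BJ)/def2-SVP in the gas phase, in electronic energy, above the separated molecules. The two sides stand at a reaction energy of -21.2 kcal/mol at B3LYP-D3(BJ)/6-31G(d)//B3LYP-D3(BJ)/def2-SVP in the gas phase, in electronic energy, between the separate, relaxed molecules of the two sides. From B3LYP-D3(BJ)/def2-SVP to B3LYP-D3(BJ)/6-31G(d)//B3LYP-D3(BJ)/def2-SVP the barrier, counted from the separated molecules, falls by 1.5 kcal/mol; both barriers are in electronic energy in the gas phase.

What comes next, with that same basis set? Here you get a 26.5 kcal/mol barrier at B3LYP/6-31G(d)//B3LYP-D3(BJ)/def2-SVP in the gas phase, in electronic energy, above the separated molecules. For the two sides the calculation has a reaction energy of -13.3 kcal/mol at B3LYP/6-31G(d)//B3LYP-D3(BJ)/def2-SVP in the gas phase, in electronic energy, between the separate, relaxed molecules of the two sides. From B3LYP-D3(BJ)/def2-SVP to B3LYP/6-31G(d)//B3LYP-D3(BJ)/def2-SVP the barrier, counted from the separated molecules, rises by 9.1 kcal/mol; both barriers are in electronic energy in the gas phase.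

And a second functional, on the basis set of the optimisation? On the same geometries you find a 19.3 kcal/mol barrier at ωB97X-D/def2-SVP//B3LYP-D3(BJ)/def2-SVP in the gas phase, in electronic energy, above the separated molecules. The two sides now stand at a reaction energy of -28.5 kcal/mol at ωB97X-D/def2-SVP//B3LYP-D3(BJ)/def2-SVP in the gas phase, in electronic energy, between the separate, relaxed molecules of the two sides. From B3LYP-D3(BJ)/def2-SVP to ωB97X-D/def2-SVP//B3LYP-D3(BJ)/def2-SVP the barrier, counted from the separated molecules, rises by 1.9 kcal/mol; both barriers are in electronic energy in the gas phase.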